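`C[N-:7][N+:9]#[C:6]C(F)(F)F.COC[CH:2]=[CH2:8]`

How high is the barrier of this step in two kinds of calculation, and what do I allow for on a next step of its class?

Read the groups on the reacting atoms straight off the reaction as drawn, with a methyl group on N7, a trifluoromethyl group on C6, a methoxymethyl group on C2 and two hydrogens on C8: `C[N-:7][N+:9]#[C:6]C(F)(F)F.COC[CH:2]=[CH2:8]>>COC[C@@H:2]1[C:6](C(F)(F)F)=[N:9][N:7](C)[CH2:8]1`. The step drawn here, read from left to right, is a 1,3-dipolar cycloaddition of a nitrile imine to an alkene.

The molecule `C[N-:7][N+:9]#[C:6]C(F)(F)F` offers a chain of three atoms, N7, N9 and C6. N7 carries the formal negative charge and N9, in the middle, the formal positive charge, while N9 and C6 are joined by a triple bond. Neither C6 nor N7 bears a hydrogen. The other molecule, `[CH2:8]=[CH:2]COC`, has one double bond, C2-C8, at the end of its chain. C8 is the methylene end, and C2 bears one hydrogen beside the methoxymethyl group. The oxygen of that group stands one carbon away from C2 and takes no part in the bonds that change.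

Two bonds form. C6-C2 joins the carbon bearing the trifluoromethyl group to the alkene carbon bearing the side chain, and N7-C8 joins the methylated nitrogen to the methylene end. In the same step C2-C8 drops to a single bond and C6-N9 drops to a double bond. The product `COC[C@H:2]1[CH2:8][N:7](C)[N:9]=[C:6]1C(F)(F)F` holds a new ring of five atoms and no formal charges, and C2 is a stereocentre in it, with the configuration as drawn.

Electronic energies in the gas phase, barriers from the separated molecules; both levels on geometries from B3LYP-D3(BJ)/def2-SVP. Between B3LYP-D3(BJ)/def2-SVP and B3LYP-D3(BJ)/def2-TZVP this step's barrier moves by +3.4 kcal/mol: from 2.0 kcal/mol to 5.4 kcal/mol. Eight of ten of the 173 steps of its class computed alike show a move between +2.1 kcal/mol and +3.9 kcal/mol, with a median of +2.6 kcal/mol: this step lies inside that span. The barrier at B3LYP-D3(BJ)/def2-SVP with the class's median added came within 1.3 kcal/mol of the barrier at B3LYP-D3(BJ)/def2-TZVP in eight of ten or more of these steps: allow for as much on a next step of the class. For this step the sum is 4.6 kcal/mol and the barrier at B3LYP-D3(BJ)/def2-TZVP 5.4 kcal/mol: 0.8 kcal/mol apart, within the allowance.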